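`N[c:9]1[n:1][cH:5][c:7](N)[nH:2]1`

Amino groups sit on C9 and on C7 of the five-membered ring of `N[c:7]1[cH:5][n:1][c:9](N)[nH:2]1`; these two carbons flank N2, which carries a hydrogen, and C5, which also carries a hydrogen, stands between C7 and N1. The reaction as drawn is `N[c:9]1[n:1][cH:5][c:7](N)[nH:2]1>>[H]/[N:2]=[C:7](\N)[CH:5]1[N:1]=[C:9]1N`. In this step a carbon-carbon bond forms, an aromatic carbon-nitrogen bond breaks, two aromatic carbon-nitrogen bonds become double bonds, an aromatic carbon-carbon bond becomes a single bond and an aromatic carbon-nitrogen bond becomes a single bond; the steps of its class, steps that start from one molecule, taken from two public data sets and computed anew, all share this pattern of bonds between the same elements. For the class it counts which bonds change and which of them share an atom, nothing else in the molecule; no member has more than 9 non-hydrogen atoms. The reactant is a diaminoimidazole in which C9 lies between the ring nitrogens N1 and N2, and N1 carries no hydrogen. Two of the changing bonds share C9, the carbon with an amino group on it: C9-C5 forms across the ring, and N2-C9 breaks, which opens the five-membered ring. C7-C5 drops to a single bond. C5-N1 drops to a single bond as well, and N2-C7 rises to a double bond. New in the product is a three-membered ring of C5, N1 and C9, an azirine. In it C5 bears a hydrogen and the open carbon C7, while C9 bears an amino group and a double bond to N1. C7, outside the ring, now bears an amino group and the double bond to N2, and N2 is an imine nitrogen with one hydrogen. B3LYP-D3(BJ)/def2-SVP, gas phase, for energies, geometries and harmonic frequencies alike; in this class one molecule passes through the saddle point, and both barriers count from the minimum at the reactant end of the path. The energy that vibrations keep at absolute zero, the zero-point energy, differs between starting point and saddle point: that difference is added to the electronic barrier. With zero-point energy the barrier of this step reads 76.2 kcal/mol, in electronic energy 79.5 kcal/mol: they differ by the correction, -3.3 kcal/mol. 51 steps of the class are counted: their median correction is -3.8 kcal/mol, and four of five run from -4.5 kcal/mol to -3.1 kcal/mol; this step's correction lies inside that range. An estimate for a further step of the class: its electronic barrier with 3.8 kcal/mol taken off, give or take 0.7 kcal/mol; at least four counted steps in five bear that out. On this step the rule predicts 75.7 kcal/mol, the calculation finds 76.2 kcal/mol, 0.5 kcal/mol away, inside the margin.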